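For `[CH:1](=[CH:7]\C(c1ccccn1)=O)/c1cc(ccc1)O.[CH:6]1C[CH:2]=[CH:8][CH:4]=1>>c1cccnc1C([C@H:7]1[C@H:1](c2cc(O)ccc2)[C@@H:2]2[CH:8]=[CH:4][C@H:6]1C2)=O`, the forecaster thought that C1-C2 and C7-C6 would form in one step without an intermediate, though at unequal pace. The forecaster was given the drawings, the bonds that change, the method and the questions, and no number.

What has to be known before any distance can be named? The drawing gives the atoms: C7 carries the acyl group with its pyridine ring, C1 carries the hydroxyphenyl ring, and C2 and C6 are the two diene ends of the cyclopentadiene. The open question is which end of the alkene would bond more readily. The forecaster reasoned that the pyridine ring would make the acyl group more electron-poor. It reasoned that the acyl group would polarise the alkene and make C1 the electrophilic end. The forecaster expected the diene to begin bonding at C1. It expected negative charge to build on C7 and spread into the carbonyl group. That should give a shorter C1-C2 and a longer C7-C6.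

Would anything oppose this? The forecaster argued that the aryl ring on C1 would work partly against it. It thought the ring could support developing character at C1. The two distances should then differ somewhat less than for a simple enone.

What, then, of the height of the barrier? The forecaster judged cyclopentadiene a very reactive diene and expected the acyl group to make the step fairly easy without a catalyst. It reasoned that the substituted carbon C1 and the partial loss of the aryl conjugation would raise the barrier above that of a terminal enone. The forecaster also argued that the chosen measure would include attractive contacts between the large aromatic groups and the diene, and that no entropy penalty would enter. It concluded that these effects would balance one another.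

What can be set against all of this?

The reaction is a Diels-Alder reaction.

Behind both geometries and energies stands OrbMol v2, which is a neural network potential. The potential aims to copy ωB97M-V/def2-TZVPD. Energies and geometries both carry a correction from a small network trained on similar steps at the potential's target DFT level. Gas-phase electronic energy is meant, counted from the isolated molecules.

The distances come up for testing now. The transition state has C1-C2 at 2.14 Å. The forecast of 2.10 Å for C1-C2 was 0.04 Å too short. At the other new bond, the same structure shows C7-C6 of length 2.28 Å in the transition structure. The guess of 2.38 Å for C7-C6 turned out 0.10 Å too long. Set side by side, C1-C2 in the transition state, 2.14 Å, is shorter than C7-C6, 2.28 Å.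

How long are the new bonds in the product? The computation returns C1-C2 measuring 1.57 Å at the path's product end and C7-C6 at 1.58 Å at the path's end.

A distance alone leaves the bonding unstated, and the bonding is the next thing to ask about. GFN2-xTB supplied charges and Wiberg bond orders. The new bonds at the transition state carry a bond order of 0.35 for C1-C2 in the transition structure and a bond order of 0.26 for C7-C6. The alkene of the substrate shows a bond order of 1.41 for C7-C1. Within the diene ring stand a bond order of 1.43 for C2-C8, a bond order of 1.40 for C8-C4 and a bond order of 1.48 for C4-C6.

Which way has charge moved between the two molecules? The substrate has taken up electron density at the transition state, and the cyclopentadiene has given up electron density at the transition state.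

That leaves the energies. The step comes with an energy of reaction of -26.8 kcal/mol, between the isolated, relaxed molecules of the two sides. And how high is the climb? The reactants have to clear an 11.7 kcal/mol barrier. The blind forecast of 13.0 kcal/mol for the barrier ended up 1.3 kcal/mol too high. A single starting conformer lies behind the barrier. The carbonyl group on the alkene lies away from the diene (exo), and the other approach is not told here.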